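`C[SiH:5](C)[CH2:9]/[CH:3]=[CH:2]/c1ccc([N+](=O)[O-])cc1>>C[SiH:5](C)[C@@H:2](c1ccc([N+](=O)[O-])cc1)[CH:3]=[CH2:9]`

`CC(C)C/[CH:2]=[CH:3]/[CH2:9][SiH:5](C)C>>CC(C)C[C@H:2]([CH:3]=[CH2:9])[SiH:5](C)C`

The two reactions drawn here belong to one class: read from left to right, each is a 1,3-silyl shift of an allylsilane.

One change separates the two structures: C2 carries a 4-nitrophenyl ring in the 4-nitrophenyl member and an isobutyl group in the isobutyl member. Everything else in the drawings is shared. Each reactant has a dimethylsilyl group: Si5 holds two methyl groups and one hydrogen, and its fourth bond goes to the methylene carbon C9. C9 is bonded to C3, and C3 is joined to C2 by a double bond, drawn trans.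

The bond changes are the same for both: Si5-C2 forms and Si5-C9 breaks, C9-C3 rises to a double bond and C3-C2 drops to a single bond.

Note for later: the varied group stands directly on a reacting atom. C2 is the carbon that takes the new bond to silicon. In the 4-nitrophenyl member, C2 is attached to a benzene ring carbon, and the nitro group sits para to that ring carbon, on no reacting atom and next to none. In the isobutyl member, C2 is attached to a methylene carbon, which carries a carbon with two methyl groups.

In each product, C2 holds Si5, C3, the varied group and one hydrogen, which makes it a stereocentre as drawn. C3 and C9 make up a terminal vinyl group. Si5 keeps its two methyl groups and its hydrogen.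

One set of geometries, from the gas phase, serves both media; the two barriers have one kind of zero: the reactant at its lowest located minimum; which barrier is the lower is said only for gaps over 1.0 kcal/mol; the numbers compared are electronic energies at B3LYP-D3(BJ)/def2-SVP.

In the gas phase the barrier is 45.6 kcal/mol for the 4-nitrophenyl member and 51.3 kcal/mol for the isobutyl member; between the two lies a gap of 5.7 kcal/mol, the 4-nitrophenyl member being the lower.

The barriers in a conductor-like polarizable continuum model of toluene are 44.3 kcal/mol for the 4-nitrophenyl member and 51.0 kcal/mol for the isobutyl member; the 4-nitrophenyl member's is the lower by 6.7 kcal/mol.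

The 4-nitrophenyl member's barrier moves by -1.3 kcal/mol from the gas phase to the conductor-like model of toluene, the isobutyl member's by -0.3 kcal/mol; the gap, the isobutyl member's barrier less the 4-nitrophenyl member's, goes from +5.7 kcal/mol to +6.7 kcal/mol: a move of 1.0 kcal/mol.

With 245 pairs of 186 reactions of this class counted, a single barrier moves by a median of 0.6 kcal/mol, the gap of a pair by a median of 0.2 kcal/mol, signs left aside; eight of ten gaps keep within 0.5 kcal/mol; among the 158 pairs with a called gap in the gas phase the order is the same in the conductor-like model of toluene for 154, the other way round for none and too close to call for 4; this pair is among those counted.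

With a further pair of the class in view, carry the gap over from the gas phase to the conductor-like model of toluene unchanged and allow 0.5 kcal/mol, which covers eight cases of ten; against a gap's 0.2 kcal/mol, a barrier's own median move is 0.6 kcal/mol: twice as much or more; these numbers leave aside how near the continuum model comes to the truth.

With 1.0 kcal/mol, the move of this pair's gap lies beyond the 0.5 kcal/mol that eight of ten keep; and the order stands: the lower barrier is the 4-nitrophenyl member's in the gas phase and in the conductor-like model of toluene.

How often such an estimate holds was counted on some computed cases of the class; for further cases it may hold less often.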